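In `CC(C)/[CH:5]=[S+:8]/[O-:4].c1ccc([C:7]#[CH:3])nc1>>CC(C)[C@H:5]1[S:8][O:4][C:7](c2ccccn2)=[CH:3]1` two bonds have to be made, C5-C3 and O4-C7, while C5-S8 drops to a single bond and C3-C7 drops to a double bond. The step drawn here, read from left to right, is a 1,3-dipolar cycloaddition of a sulfine (a thiocarbonyl oxide) to an alkyne.

In the sulfine `CC(C)/[CH:5]=[S+:8]/[O-:4]` the three atoms C5, S8 and O4 lie in a chain. C5 is doubly bonded to S8, and S8 is singly bonded to O4. As drawn, S8 bears a formal positive charge and O4 a formal negative charge, and the molecule is neutral overall. C5, the carbon end of the chain, bears one hydrogen and an isopropyl group. O4, at the other end, bears no further atom.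

The alkyne `[CH:3]#[C:7]c1ccccn1` supplies the other two reacting atoms, C3 and C7, joined by a triple bond. C3 is the terminal alkyne carbon and bears one hydrogen. C7 is the internal alkyne carbon and bears a pyridine ring, attached through the ring carbon next to the ring nitrogen. The step as drawn pairs C5 with the hydrogen-bearing C3, and O4 with the pyridine-bearing C7.

The product `CC(C)[C@@H:5]1[CH:3]=[C:7](c2ccccn2)[O:4][S:8]1` holds a new five-membered ring of C5, S8, O4, C7 and C3, with a ring double bond between C3 and C7. C5 now bears its hydrogen, the isopropyl group, S8 and C3, and is drawn as a stereocentre of defined configuration. C7 now bears O4 and the pyridine ring, and S8 and O4 carry no formal charge.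

The geometries come from B3LYP-D3(BJ)/def2-SVP; the barriers, electronic energies in the gas phase, count from the separated molecules. At B3LYP/def2-SVP this step's barrier is 16.9 kcal/mol, at B3LYP-D3(BJ)/def2-SVP 9.1 kcal/mol: a move by -7.8 kcal/mol. That move has a median of -8.9 kcal/mol in its class (511 steps computed alike) and runs from -10.6 kcal/mol to -6.8 kcal/mol in eight of ten: this step lies inside that span. In eight of ten or more of these steps the class's median, added to the barrier at B3LYP/def2-SVP, gave the barrier at B3LYP-D3(BJ)/def2-SVP to within 2.1 kcal/mol: on a next step of the class computed alike allow for that much. This step's own sum, 8.0 kcal/mol, misses its barrier at B3LYP-D3(BJ)/def2-SVP by 1.1 kcal/mol: within the allowance. The def2-SVP basis is too small for the bonds of oxidised sulfur. With the geometries unchanged, a better level, ωB97M-V/def2-TZVP, gives this step a barrier of 20.2 kcal/mol.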